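`C[C@@:8](c1ccc(O)cc1)([CH2:5][CH:9]=[CH2:6])[CH:3]=[CH2:7]`

Nothing here is taken on trust, so begin with the drawing. C8 is a quaternary carbon: it carries a methyl group, a para-hydroxyphenyl group, the alkene carbon C3 and the methylene carbon C5. C5 is joined to C9, and C9 is double-bonded to the end carbon C6. C3 is double-bonded to the other end carbon, C7. The reaction as drawn is `C[C@@:8](c1ccc(O)cc1)([CH2:5][CH:9]=[CH2:6])[CH:3]=[CH2:7]>>C/[C:8](c1ccc(O)cc1)=[CH:3]\[CH2:7][CH2:6][CH:9]=[CH2:5]`.

The step drawn here, read from left to right, is a Cope rearrangement.

What must change can be read off the two sides. C6-C7 forms and C5-C8 breaks. C6-C9 drops to a single bond, and so does C3-C7. C9-C5 rises to a double bond, and so does C8-C3. The reacting atoms C8, C5, C9, C6, C7 and C3 make a ring of six. On the right-hand side C8 still bears its methyl and aryl groups.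

What should one make of those two groups on C8? The forecaster reasoned that the aryl group should help C8 as C5-C8 loosens, so C5-C8 should change before C6-C7. The forecaster judged the product the more stable end, so the transition state should lie early. The forecaster concluded that the path should run in one stage through one transition state. The forecaster argued that the methyl and aryl groups should bring the barrier down from that of an unsubstituted parent.

Those are claims, and claims need testing. For the numbers, the level is B3LYP-D3(BJ)/def2-SVP in the gas phase, the energies are given in electronic energy and a barrier is counted from the minimum at the reactant end of the path, unless something else is named. Here by bond order is meant the Wiberg bond order in the IAO basis.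

How do C6-C7 and C5-C8 stand near the start of the stretch? Once 2% of the stretch of the path in which the bonds change lies behind, the electronic energy at B3LYP-D3(BJ)/def2-SVP in the gas phase has come to 10.1 kcal/mol above the minimum at the reactant end of the path; C6-C7 measures 2.68 Å (bond order 0.04), C5-C8 measures 1.63 Å (0.90).

Where does the transition state lie? The transition state comes at 51% of the stretch of the path in which the bonds change.

What do C6-C7 and C5-C8 measure at that point? Once 51% of the stretch of the path in which the bonds change lies behind, the electronic energy at B3LYP-D3(BJ)/def2-SVP in the gas phase has come to 28.4 kcal/mol above the minimum at the reactant end of the path; C6-C7 measures 2.21 Å (bond order 0.38), C5-C8 measures 2.16 Å (0.42).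

On its position, the blind forecast that the transition state would be early does not hold: the two forming and breaking bonds have made 47% of their change in bond order at the transition state, on average: by that measure (under 40% early, over 60% late) it is central; where it lies on the way, in per cent of the stretch, is another measure. As to the sequence, the blind forecast that C5-C8 would change before C6-C7 along the path has the numbers leaning in its favour: they put C5-C8 ahead, though not by enough on every measure for a firm call.

The forecast that the path would run in one stage holds: the path has a single stage.

How high is the climb to that saddle point? The calculation returns a barrier of 36.2 kcal/mol in electronic energy above the minimum at the reactant end of the path at ωB97M-V/def2-TZVP//B3LYP-D3(BJ)/def2-SVP in the gas phase. Beside it stands a barrier of 28.4 kcal/mol in electronic energy above the minimum at the reactant end of the path at B3LYP-D3(BJ)/def2-SVP in the gas phase. The blind forecast of 29.0 kcal/mol for the barrier in electronic energy above the minimum at the reactant end of the path at B3LYP-D3(BJ)/def2-SVP in the gas phase came out 0.6 kcal/mol too high, which counts as a hit.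

What do C6-C7 and C5-C8 measure at the close of the stretch? Once 100% of the stretch of the path in which the bonds change lies behind, the electronic energy at B3LYP-D3(BJ)/def2-SVP in the gas phase has come to 5.5 kcal/mol above the minimum at the reactant end of the path; C6-C7 measures 1.62 Å (bond order 0.93), C5-C8 measures 2.59 Å (0.05).

At 100% of that stretch the path is not yet at its end: the energy there lies 12.9 kcal/mol above the minimum at the product end of the path. The step carries a reaction energy of -7.4 kcal/mol in electronic energy between the minima at the two ends of the path at B3LYP-D3(BJ)/def2-SVP in the gas phase.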